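A: The forecaster could see the structures, the bonds that change, the level, the medium and what was asked. It could not see a single number from the calculation. Here is the step it had in front of it: `Cc1ccc([C:5]2=[C:6](C#N)[C@H:4]3O[C@@H:7]2[CH:3]=[CH:2]3)cc1>>Cc1ccc(-[c:5]2[c:6](C#N)[cH:4]o[cH:7]2)cc1.[CH:2]#[CH:3]`.

B: What kind of step is that?

A: The step drawn here, read from left to right, is a retro-Diels-Alder loss of an alkyne from a 7-oxanorbornadiene to a furan.

B: Then read the drawing for me, atom by atom.

A: C4 and C7 are the bridgeheads, and the ring oxygen links them. C2 and C3 form a two-carbon bridge between them, drawn as a double bond. C5 and C6 form the other bridge, also drawn as a double bond. C5 carries the methylphenyl group, and C6 carries the cyano group. As drawn, C4-C2 and C7-C3 break, C2 and C3 leave as acetylene, and the ring that holds the oxygen stays behind as the furan.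

B: What did the forecaster make of the height of the barrier?

A: The forecaster reasoned that acetylene was a poor fragment to release. The bridgehead bonds should have to stretch far before the furan pi system was well developed. The forecaster held that the aryl group on C5 and the cyano group on C6 should spread the developing radical character at C7 and C4 respectively, and so lower the barrier somewhat, but that pairing is mistaken: the aryl is conjugated with a radical at C4, and the cyano with one at C7. The forecaster inferred its barrier figure from these opposing pulls.

B: And the two breaking bonds?

A: The forecaster pictured a concerted break of both bonds through a cyclic transition state. The forecaster expected C4-C2 to be a little longer than C7-C3 since one flank carried a donor-like aryl and the other an acceptor cyano.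

B: What look did it give the transition state?

A: A central transition state was expected, with both bonds partly broken and the furan only partly developed.

B: Now the calculation. How high is the climb?

A: Energies are given in free energy (harmonic, 1 atm) at PBE0-D3(BJ)/def2-TZVP//B3LYP-D3(BJ)/def2-SVP in the gas phase, unless something else is named, and a barrier is counted from the reactant at its lowest located minimum. The climb comes out as a barrier of 39.8 kcal/mol in free energy (harmonic, 1 atm) above the reactant at its lowest located minimum at PBE0-D3(BJ)/def2-TZVP//B3LYP-D3(BJ)/def2-SVP in the gas phase. The blind forecast of 32.0 kcal/mol for the barrier in free energy (harmonic, 1 atm) above the reactant at its lowest located minimum at PBE0-D3(BJ)/def2-TZVP//B3LYP-D3(BJ)/def2-SVP in the gas phase was 7.8 kcal/mol too low.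

B: And the step from end to end?

A: The two sides differ by a reaction energy in free energy (harmonic, 1 atm) between the separate, relaxed molecules of the two sides at PBE0-D3(BJ)/def2-TZVP//B3LYP-D3(BJ)/def2-SVP in the gas phase that comes to 10.4 kcal/mol.

B: Take the bridgehead bonds one at a time.

A: The optimised structures have C4-C2 at 1.55 Å at the reactant end of the path and C4-C2 at 2.15 Å at the transition state. The forecast of 2.22 Å for C4-C2 was 0.07 Å too long, which counts as a hit. The partner bond appears with C7-C3 at 1.55 Å at the reactant end of the path and C7-C3 at 2.19 Å at the transition state. The forecast of 2.17 Å for C7-C3 was 0.02 Å too short, which counts as a hit. Side by side, C4-C2 at the transition state, 2.15 Å, is shorter than C7-C3, 2.19 Å.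

B: How far has the bonding changed at the saddle point?

A: Bond orders are Wiberg bond orders in the IAO basis and charges are IAO charges, at B3LYP-D3(BJ)/def2-SVP. The ring carbons show C4-C6 with a bond order of 1.25 at the transition state, C5-C7 with a bond order of 1.28 and C6-C5 with a bond order of 1.38. The departing carbons have C3-C2 with a bond order of 2.50. For the breaking bonds, the same structure has C4-C2 with a bond order of 0.39 and C7-C3 with a bond order of 0.37.

B: Do those two bonds keep pace along the path?

A: Along the path C7-C3 and C4-C2 change together, and along the path the bonds change in one stage. The saddle point has a synchronicity of 0.98 at the transition state.

B: So where on the path does it stand?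

A: The two breaking bonds have made 61% of their change in bond order on average at the transition state. The blind forecast that the transition state would be central does not hold: this is a late transition state.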